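Let us write the step on the board: `C(NCCCCc1c(C)[c:1]([O-:6])c(cc1C)C)c1ccccc1.C[CH2:5][Br:8]>>c1(c(C)[c:1]([O:6][CH2:5]C)c(C)cc1C)CCCCNCc1ccccc1.[Br-:8]`. The forecaster pictured the oxygen anion attacking the methylene carbon from behind and expelling bromide in one concerted step. It reasoned that the anion and the alkyl halide would attract each other strongly. The forecaster argued that this attraction would pull the electronic energy of the transition state down to about the level of the separate partners, perhaps a little above it.

The forecaster thought the delocalized aryloxide would be less aggressive than an alkoxide. It reasoned that the three ring methyl groups and the alkyl chain would make it somewhat more reactive than the parent. The methyl group on C5 should add a small penalty over a methyl halide. The forecaster argued that the amine hydrogen on the chain could fold back onto the oxygen charge in the reactant. That would raise the barrier slightly.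

The forecaster reasoned that merging two species into one would cost free energy through lost translational and rotational entropy. It reasoned that this cost plus a small electronic barrier would give the free energy barrier. The forecaster judged that a stabilized anion and an excellent leaving group would make the step exergonic but not dramatically so. It pictured a fairly central transition state. The forecaster expected a stretched C5-Br8 bond and an O6-C5 bond well longer than the final ether bond.

Now we turn to the calculation. The step is a displacement of halide from an alkyl halide by an aryloxide. The origin of coordinates and energies is OrbMol v2 (a neural network potential). On our board from now on, energies are gas-phase free energy (298 K and 1 atm, low modes after Grimme), counted from the separated molecules, where nothing else is named.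

We compare the two sides of the equation and write a -8.7 kcal/mol reaction energy, between the isolated, relaxed molecules of the two sides. Between them this step carries a barrier of 14.7 kcal/mol. The blind guess of 14.0 kcal/mol for the barrier lies 0.7 kcal/mol under the calculated value. The path was followed from one starting conformer.

Next we look at the saddle point itself. Around C5 the computed structure has O6-C5-Br8 at 161° in the transition state. One convention for what comes: GFN2-xTB supplied the Wiberg bond orders and the charges. The new bond and the bond to bromine carry an O6-C5 bond order of 0.32 at the saddle point and a C5-Br8 bond order of 0.48. The bond from the ring to the oxygen carries a C1-O6 bond order of 1.29.

Let us take the lengths one bond at a time. The bromoethane has C5-Br8 measuring 1.98 Å at the start of the path. Beside it we set C5-Br8 measuring 2.46 Å at the saddle. The forecast of 2.32 Å for C5-Br8 is 0.14 Å shorter than the calculated value.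

The ether has O6-C5 at 1.45 Å at the product end. Opposite that we write O6-C5 measuring 2.07 Å at the transition state. The guess of 2.05 Å for O6-C5 is 0.02 Å shorter than the calculated value. The potential approximates ωB97M-V in def2-TZVPD.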